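`C/[N:4]=[CH:8]/[CH:9]=[C:5](/c1ccc([N+](=O)[O-])cc1)[O:1][C:3](C)=O`

Which bonds change in the step below, and what barrier does the calculation assign to it?

On the left side, an acetyl group sits on O1, a methyl group sits on N4, and a para-nitrophenyl group sits on C5: `C/[N:4]=[CH:8]/[CH:9]=[C:5](/c1ccc([N+](=O)[O-])cc1)[O:1][C:3](C)=O>>C[N:4](/[CH:8]=[CH:9]\[C:5](c1ccc([N+](=O)[O-])cc1)=[O:1])[C:3](C)=O`. The step drawn here, read from left to right, is a 1,5-shift of an acyl group from oxygen to nitrogen.

The reactant is built on a chain of five atoms running from O1 to N4. O1 is bonded to C5, C5 is double-bonded to C9, C9 is single-bonded to C8, and C8 is double-bonded to N4. The oxygen end of this chain belongs to an enol ester, and the nitrogen end belongs to an imine. C5 bears O1, C9 and the para-nitrophenyl group, and it has no hydrogen. C8 and C9 each carry one hydrogen. N4 bears its methyl group and has no hydrogen. The acyl carbon is C3, which is bonded to O1, to a methyl group and to its own carbonyl oxygen. Its methyl group and carbonyl oxygen stay in place from one side of the reaction to the other, as do the para-nitrophenyl group and the hydrogens on C8 and C9.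

One bond forms and one breaks: the new bond N4-C3 forms, and O1-C3 breaks. All four bonds of the chain change order as drawn: C8-C9 rises to a double bond, C5-O1 rises to a double bond, N4-C8 drops to a single bond, and C9-C5 drops to a single bond. What is new in the product is a ketone at C5 and an amide at N4, whose nitrogen now bears the acetyl group, the methyl group and C8.

Gas phase, electronic energies, barriers from the reactant at its lowest located minimum; the geometries come from B3LYP-D3(BJ)/def2-SVP. This step's barrier reads 7.6 kcal/mol at B3LYP-D3(BJ)/def2-SVP and 10.0 kcal/mol at B3LYP-D3(BJ)/def2-TZVP, a move by +2.4 kcal/mol. The 64 steps of its class computed alike show +1.7 kcal/mol in the median for that change, eight of ten between +0.7 kcal/mol and +2.5 kcal/mol: this step lies inside that span. The barrier at B3LYP-D3(BJ)/def2-SVP with the class's median added came within 1.0 kcal/mol of the barrier at B3LYP-D3(BJ)/def2-TZVP in eight of ten or more of these steps: allow for as much on a next step of the class. Tried on this step: 9.3 kcal/mol expected, 10.0 kcal/mol found at B3LYP-D3(BJ)/def2-TZVP: off by 0.7 kcal/mol, inside the allowance.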